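`C[C:4](=O)[N+:6]1=[C-:8]C1`

C8-C4 has to be made and C4-N6 has to be broken in `C[C:4](=O)[N+:6]1=[C-:8]C1>>C[C:4](=O)[C:8]1=[N:6]C1`. In this step, as in every member of its class, a carbon-carbon bond forms and a carbon-nitrogen bond breaks; the members are steps that start from one molecule, all from a public data set and recomputed here. Membership goes by the changing bonds and by which of them share an atom, not by what else the molecule bears; the largest member has 10 non-hydrogen atoms.

The reactant is built on a ring of three atoms: N6, C8 and a methylene carbon that carries no label. A double bond joins N6 to C8, and the methylene carbon closes the ring with a single bond to each of them. N6 carries the formal positive charge and C8 the formal negative charge, which puts opposite formal charges on directly bonded atoms. C8 bears no hydrogen and no substituent; its only neighbours are N6 and the methylene carbon. N6 has one group outside the ring, an acetyl group, attached through its carbonyl carbon C4. C4 also bears a methyl group and a doubly bonded oxygen, and it is the atom that changes partner. At the saddle point C4, N6 and C8 form a ring of three atoms, with C4 shared by the bond being made and the bond being broken. In the product, the new bond C8-C4 places the acetyl group on C8, N6 bears no substituent, and neither atom has a formal charge.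

Electronic energies in the gas phase, barriers from the minimum at the reactant end of the path; both levels on geometries from B3LYP-D3(BJ)/def2-SVP. The barrier of this step: 27.6 kcal/mol at B3LYP-D3(BJ)/def2-SVP; 25.0 kcal/mol at ωB97M-V/def2-TZVP; the move, -2.6 kcal/mol. Among the 155 steps of its class computed alike the median move is +0.3 kcal/mol; between -5.1 kcal/mol and +6.3 kcal/mol lie eight of ten: this step lies inside that span. A small median move, +0.3 kcal/mol: the allowance is what to mind; the barrier at ωB97M-V/def2-TZVP of a next step computed alike is estimated by its barrier at B3LYP-D3(BJ)/def2-SVP with the class's median added, give or take 6.0 kcal/mol: it held in eight of ten or more of these steps. On this step itself the barrier at B3LYP-D3(BJ)/def2-SVP lies 2.6 kcal/mol from the one at ωB97M-V/def2-TZVP; the median added brings it to 27.9 kcal/mol, 2.9 kcal/mol away: within the allowance; here the barrier at B3LYP-D3(BJ)/def2-SVP taken as it is lies nearer than the sum. This step is itself among the 155 steps counted.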